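`C/[N:2]=[C:6](\C)[O:3][c:1]1ccccc1C1CC1>>C[N:2]([C:6](C)=[O:3])[c:1]1ccccc1C1CC1`

`CCC(=O)c1cccc[c:1]1[O:3]/[C:6](C)=[N:2]/C>>CCC(=O)c1cccc[c:1]1[N:2](C)[C:6](C)=[O:3]`

Read from left to right, both reactions drawn here are of one class: each is a Chapman rearrangement.

Both reactions share one reacting core. A benzene ring is joined through its carbon C1 to O3, and O3 is joined to C6. C6 carries a methyl group and is double-bonded to N2, which carries a methyl group of its own. Each reactant is therefore an aryl imidate. In the same step, the C1-N2 bond forms and the C1-O3 bond breaks, and the aryl ring passes from oxygen to nitrogen. The O3-C6 bond rises to a double bond, and the C6-N2 bond drops to a single bond.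

The one group that differs sits on the ring carbon next to C1. That ring carbon neither forms nor breaks a bond as drawn, and the group's own atoms are further off from the reacting atoms. In the cyclopropyl member the group is a cyclopropyl ring, attached through one of its carbons. This ring has three carbons. In the propanoyl member the group is a propanoyl group, attached through its carbonyl carbon, which also bears an ethyl chain.

Each product is a tertiary amide: N2 bears the aryl ring, its methyl group and C6, and C6 bears its methyl group and the double-bonded O3. The group on the ring stands next to the carbon C1, now bonded to N2, and the propanoyl member's product retains its ketone.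

All barriers here are electronic energies in the gas phase; both members' barriers are counted from the reactant at its lowest located minimum; a gap is called only where it is larger than 1.0 kcal/mol; both levels use one set of geometries, optimised at B3LYP-D3(BJ)/def2-SVP.

The cyclopropyl member comes to a barrier of 41.3 kcal/mol at B3LYP-D3(BJ)/def2-SVP, the propanoyl member to one of 33.7 kcal/mol; between the two lies a gap of 7.6 kcal/mol, the propanoyl member being the lower.

The cyclopropyl member's barrier stands at 41.1 kcal/mol and the propanoyl member's at 34.5 kcal/mol at B3LYP-D3(BJ)/def2-TZVP: the propanoyl member has the lower barrier, by 6.6 kcal/mol.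

Between B3LYP-D3(BJ)/def2-SVP and B3LYP-D3(BJ)/def2-TZVP the two barriers move by -0.2 kcal/mol (the cyclopropyl member) and +0.8 kcal/mol (the propanoyl member); the propanoyl member's barrier less the cyclopropyl member's makes a gap of -7.6 kcal/mol before the change and of -6.6 kcal/mol after, a move of 1.0 kcal/mol.

Across 178 counted pairs of 132 reactions in this class, barriers move by 0.6 kcal/mol in the median, gaps by 0.3 kcal/mol, each taken without its sign; in eight of ten pairs the gap moves by 0.7 kcal/mol at most; counted over the 99 pairs whose gap is called at B3LYP-D3(BJ)/def2-SVP: the same order at B3LYP-D3(BJ)/def2-TZVP in 83, the other order in none, too close to call in 16; the count takes in this pair too.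

Turning to a further pair of the class, the gap at B3LYP-D3(BJ)/def2-SVP carries over to B3LYP-D3(BJ)/def2-TZVP as it is, within 0.7 kcal/mol in eight cases of ten; a single barrier is another matter: its median move, 0.6 kcal/mol, is at least twice the gap's, 0.3 kcal/mol; these numbers are on the change of level alone, not on how true either level is.

The gap of this pair moves by 1.0 kcal/mol, which lies beyond the 0.7 kcal/mol that covers eight cases of ten; the propanoyl member has the lower barrier at B3LYP-D3(BJ)/def2-SVP and at B3LYP-D3(BJ)/def2-TZVP alike: the order holds.

How often such an estimate holds was counted on some computed cases of the class; for further cases it may hold less often.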